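Start with what is drawn: `COC[N:6]=[N+:7]=[N-:3].Clc1cccc([C:4]#[CH:9])c1>>COC[n:6]1[n:7][n:3][cH:9][c:4]1-c1cccc(Cl)c1`. The azide `COC[N:6]=[N+:7]=[N-:3]` carries a methoxymethyl group on N6, and the alkyne `[CH:9]#[C:4]c1cccc(Cl)c1` carries a chlorophenyl ring on C4. Its other alkyne carbon, C9, bears hydrogen. N6-C4 and N3-C9 are the two new bonds, and they close a five-membered ring. The second azide, `C[N:6]=[N+:7]=[N-:3]`, has a plain methyl group on N6, and the alkyne partner is unchanged. The one change therefore stands directly on an atom that gains a bond, and the oxygen of the methoxymethyl group stands one carbon away from that atom. N6 also ends up bonded to the carbon that bears the ring.

The forecaster reasoned that the oxygen would lower both frontier orbitals of the azide. It reasoned that the two resulting effects would largely cancel with this chlorophenyl alkyne. The forecaster expected a cost from putting a larger group beside the aryl ring, and it thought that an attraction to that ring would offset the cost. The forecaster concluded that the two barriers would come out about the same, with a small gap between them.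

The level is ωB97M-V/def2-TZVP//B3LYP-D3(BJ)/def2-SVP in the gas phase, the energies are given in electronic energy and a barrier is counted from the separated molecules, unless something else is named. The blind forecast that the two barriers would come out about the same does not hold: the barrier in electronic energy above the separated molecules at ωB97M-V/def2-TZVP//B3LYP-D3(BJ)/def2-SVP in the gas phase for the methoxymethyl member, 17.6 kcal/mol, is lower than that for the methyl member, 18.7 kcal/mol. On the size of the gap, the blind forecast of 0.7 kcal/mol for the gap between the two barriers in electronic energy above the separated molecules at ωB97M-V/def2-TZVP//B3LYP-D3(BJ)/def2-SVP in the gas phase came out 0.4 kcal/mol too small. Set member against member, the barrier in electronic energy above the separated molecules at ωB97M-V/def2-TZVP//B3LYP-D3(BJ)/def2-SVP in the gas phase of the methoxymethyl member lies 1.1 kcal/mol below that of the methyl member.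

Now to the transition states. By bond order is meant the Wiberg bond order in the IAO basis, by charge the IAO charge, at B3LYP-D3(BJ)/def2-SVP. The transition state is early in both members. The changed group sits on N6, and the bond to ask about is N6-C4, with N3-C9 at the other end of the azide chain as its partner. In the methyl member, N6-C4 at the transition state of the methyl member, 2.24 Å, is longer than N3-C9, 2.12 Å. Turning to the methoxymethyl member, N3-C9 at the transition state of the methoxymethyl member, 2.12 Å, is shorter than N6-C4, 2.23 Å. On bond progress, N3-C9 and N6-C4 are about equally far along at the transition state of the methyl member. The methoxymethyl member gives this reading: N3-C9 and N6-C4 are about equally far along at the transition state of the methoxymethyl member. Across the pair, the two members are about the same in the N6-C4 distance, the N3-C9 distance, the charge on N3, the charge on C4 and the charge on C9, all at the transition state.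

One difference remains at the atom that carries the group: the charge on N6 at the transition state of the methoxymethyl member, -0.23 e, is more negative than that at the transition state of the methyl member, -0.20 e.

Now to the end of the step, where both products are triazoles: the reaction energy in electronic energy between the separate, relaxed molecules of the two sides at ωB97M-V/def2-TZVP//B3LYP-D3(BJ)/def2-SVP in the gas phase for the methyl member, -74.5 kcal/mol, and that for the methoxymethyl member, -74.8 kcal/mol, are about the same. Here are the barriers once more, now from the method that gave the geometries: the barrier in electronic energy above the separated molecules at B3LYP-D3(BJ)/def2-SVP in the gas phase for the methyl member, 13.0 kcal/mol, is higher than that for the methoxymethyl member, 11.9 kcal/mol.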